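What does this step cost, and what does its transition state look like?

Let us begin with what the drawing shows: `O=[N+]([O-])c1s[c:9]([CH3:4])nc1C(Cl)(Cl)S(=O)(=O)c1ccccc1.O=C1c2ccccc2C(=O)[N:6]1[O:7]>>O=[N+]([O-])c1s[c:9]([CH2:4])nc1C(Cl)(Cl)S(=O)(=O)c1ccccc1.O=C1c2ccccc2C(=O)[N:6]1[OH:7]`. C4 is a methyl carbon on C9, and C9 sits between the ring sulfur and the ring nitrogen. The same ring carries a nitro group and, next to the ring nitrogen, a carbon bearing two chlorines and a phenylsulfonyl group. In the other reactant, O7 is the radical oxygen on N6, and N6 sits between two carbonyl groups. C4-H4 breaks and H4-O7 forms.

The drawing shows a hydrogen atom transfer to the phthalimide N-oxyl radical.

Now, what would one predict from the structures alone? The forecaster saw the structures, the changing bonds, the method and what was asked, but no number. It thought the radical at C4 would spread into the ring much like a benzylic radical, and it argued that this would weaken C4-H4. The forecaster reasoned that the ring substituents and the ring nitrogen would drain electron density from the methyl group. It reasoned that the electrophilic oxygen radical would gain from charge flowing from carbon toward oxygen. The forecaster concluded that this polar mismatch should raise the barrier above that of an electron-rich benzylic donor. The forecaster expected the hydrogen near the centre at the transition state, somewhat late. The forecaster reasoned that the oxygen-hydrogen bond was naturally the shorter one, so H4-O7 should stand below C4-H4 in the transition structure.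

So let us look at the saddle point itself. There the calculation finds 1.17 Å for H4-O7 and 1.35 Å for C4-H4 in the transition state. On the oxygen side, the forecast of 1.20 Å for H4-O7 proved 0.03 Å too long. The forecast of 1.33 Å for C4-H4 was 0.02 Å too short. For comparison, the two ends offer a C4-H4 distance of 1.09 Å at the path's start and an H4-O7 distance of 0.98 Å in the path's last minimum.

What about the bonds next to the hydrogen? The bond from C4 into the ring shows C4-C9 at 1.49 Å in the path's first minimum, a C4-C9 distance of 1.44 Å in the transition structure and a C4-C9 distance of 1.37 Å at the path's end. On the other partner, the optimised structures have N6-O7 of length 1.25 Å at the reactant end of the path, an N6-O7 distance of 1.32 Å at the saddle point and an N6-O7 distance of 1.36 Å at the path's end.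

Now for your question about the cost. Throughout this answer, gas-phase free energy (298 K, 1 atm, low modes treated after Grimme) is meant, measured from the two partners' complex. Both geometries and energies stem from a neural network potential, OrbMol v2. The potential approximates ωB97M-V/def2-TZVPD. Each electronic energy carries a correction from a small network taught on like steps at the potential's target DFT level. This step faces an activation barrier of 23.9 kcal/mol. The blind forecast of 19.0 kcal/mol for the barrier came out 4.9 kcal/mol too low. And where does the step finish? It closes with an energy change of 7.8 kcal/mol between the two end minima, where the products lie together as one complex. The barrier is counted from one conformer and arrangement of the partners, and a lower one may exist. The drawing leaves out a hydrogen bond from the former H4 to a sulfonyl oxygen (five bonds from C9), present at the end. The thermal terms come from the potential without the correction.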